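At the reactant end of the path, before any bond has started to change, there are two molecules, the nitrone `C=[N+]([O-])CC` and the nitrile `COC(=O)C#N`. With labels on the reacting atoms, the step is `CC[N+:5](=[CH2:6])[O-:7].COC(=O)[C:2]#[N:1]>>CC[N:5]1[CH2:6][N:1]=[C:2](C(=O)OC)[O:7]1`. As drawn, from left to right, this step is a 1,3-dipolar cycloaddition of a nitrone to a nitrile.

What does the nitrone bring to the reacting atoms? It brings a chain of three atoms: C6, N5 and O7. C6 is a methylene end with two hydrogens, joined to N5 by a double bond. N5 bears an ethyl group and a formal positive charge. O7 is bonded to N5 alone and carries a formal negative charge, which leaves the molecule neutral overall.

And the nitrile? Its two reacting atoms, N1 and C2, are joined by a triple bond. N1 is the terminal atom and bears nothing else. C2 bears a methyl ester group: the carbonyl carbon of that group stands directly on C2, and two oxygens are attached to that carbon, one by a double bond and the other carrying the methyl group.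

Which atoms meet? The two ends of the nitrone chain meet the two ends of the triple bond. C6 bonds to N1, and O7 bonds to C2. Two bonds form, C6-N1 and O7-C2, and nothing leaves: every atom of both molecules ends up in one molecule.

What becomes of the bonds already present? C6-N5 drops to a single bond. N1-C2 drops to a double bond. N5 and O7 stay joined by a link drawn single on both sides of the arrow, and the drawing of the product shows neither atom with a formal charge.

What stands at the far end of the arrow? The product `CC[N:5]1[CH2:6][N:1]=[C:2](C(=O)OC)[O:7]1` holds a ring of five atoms, running N5, C6, N1, C2, O7 and back to N5. The ethyl group is still on N5 and the methyl ester group still on C2. C6 is a methylene unit between N5 and N1, and the one double bond of the ring joins N1 and C2.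

Between the two ends, at the saddle point, the reacting atoms N5, C6, N1, C2 and O7 form a ring of five atoms.

Counted from the complex of the two partners, the energies are electronic, at B3LYP-D3(BJ)/def2-SVP in the gas phase; how far a bond has come is measured by the share made of its change in Wiberg bond order from end to end of the path. The step has a barrier of 16.7 kcal/mol and a reaction energy of -16.7 kcal/mol. The saddle point in numbers: C6-N1 2.01 Å (bond order 0.43) and O7-C2 1.86 Å (bond order 0.44). 41%: so far, on the mean, the two forming bonds have come at the saddle point; over 57 steps of the class, computed alike, the median is 40%, and the middle eight tenths run from 36% to 42%: this step lies at the upper edge of that span, within a point of its end. These steps split at their median reaction energy, -16.6 kcal/mol: the more downhill half has its saddle points at a median of 39%, the other half at 41%: in this class the bonds have come less far at the saddle points of the more downhill steps; this step is of the more downhill half. From class to class: of the 154 classes computed alike, the third whose median reaction energies are the most downhill (-108.0 kcal/mol to -35.0 kcal/mol) has its classes' saddle points at a median of 26%, the middle third 39%, the third at the uphill end (-10.0 kcal/mol to +38.3 kcal/mol) 51%; this step's class, at -16.6 kcal/mol, is of the middle third; for related steps textbooks know this direction, the more downhill the earlier the saddle point, as the Hammond postulate. In this step's class the bonds have come within 4 points of the class's median in eight of ten or more of the steps: so much to allow for on a next step of the class; less far the more downhill that next step is.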